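Two new bonds have to be made in `FC(F)[C:6]#[N+:8][S-:3].N#CC[N:2]=[CH2:7]>>N#CC[N:2]1[S:3][N:8]=[C:6](C(F)F)[CH2:7]1`: C6-C7 and S3-N2. No bond is drawn as breaking outright, yet two drawn multiple bonds change: C7-N2 drops to a single bond, and C6-N8, drawn triple on the left, stands double on the right. As drawn, from left to right, this step is a 1,3-dipolar cycloaddition of a nitrile sulfide to an imine. This way round is computed here as a rival to the other one; whether partners of these two kinds take it in an experiment is not said here. Partner A is `FC(F)[C:6]#[N+:8][S-:3]`, which bears S3, C6 and N8, and partner B is `[CH2:7]=[N:2]CC#N`, which bears N2 and C7. In partner A a difluoromethyl group sits on C6, S3 bears the formal negative charge and N8 the formal positive one. In partner B a cyanomethyl group sits on N2, and C7 is a methylene end. The product holds a ring of five atoms, with the cyano group untouched on its side chain.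

The drawing leaves several questions open. Do the bonds change in one stretch of the path or in several? How long are the new bonds at the saddle point, how far has each come, and where does that point lie between the two ends? What does it cost to bend each partner into shape, how high is the barrier, and where does the step end?

Along the path the bonds change in one stage. The optimised structure shows lengths of 2.08 Å for C6-C7 and 2.64 Å for S3-N2 at the transition state. Once the ring has closed, the path ends with a C6-C7 distance of 1.53 Å at the product end of the path and an S3-N2 distance of 1.76 Å. How far has each bond come? By bond order is meant the Wiberg bond order in the IAO basis, by charge the IAO charge, at B3LYP-D3(BJ)/def2-SVP. In these terms, the bond order of C6-C7 at the transition state, 0.38, is larger than that of S3-N2, 0.27. C6-C7 has made 39% of its change in bond order at the transition state, and S3-N2 has made 29% of its change in bond order. The same structure has C6-N8 with a bond order of 2.09 and C7-N2 with a bond order of 1.61. Where, then, does it lie on the path? The two forming bonds have made 34% of their change in bond order on average, and the saddle point is early. What moves at this point? The structure has a single imaginary frequency of 379i cm-1, and of the stretching of the two forming bonds in the imaginary mode, C6-C7 makes up 82%. What of the charges at the atoms of the sulfur-nitrogen contact? The path shows a charge of -0.05 e on S3 at the reactant end of the path and a charge of 0.16 e on S3 at the transition state. For the other atom it shows a charge of -0.23 e on N2 at the reactant end of the path and a charge of -0.28 e on N2 at the transition state.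

Energies come next. Barriers are counted from the separated molecules; unless something else is named they are given in electronic energy, in the gas phase, at ωB97M-V/def2-TZVP//B3LYP-D3(BJ)/def2-SVP. How high is the climb? The barrier in electronic energy above the separated molecules in the gas phase, always with the saddle point and the minima on both sides as optimised at B3LYP-D3(BJ)/def2-SVP, comes to 3.5 kcal/mol at B3LYP-D3(BJ)/def2-SVP, 3.8 kcal/mol at B3LYP-D3(BJ)/6-31G(d), 2.8 kcal/mol at PBE0-D3(BJ)/def2-SVP, 5.7 kcal/mol at PBE0-D3(BJ)/def2-TZVP and 9.0 kcal/mol at ωB97M-V/def2-TZVP. What does the bending of the partners cost, and what does their contact pay back? The 17.1 kcal/mol of electronic energy to distort partner A, the 8.0 kcal/mol of electronic energy to distort partner B and the electronic interaction energy of -21.6 kcal/mol between them add up to the barrier of 3.5 kcal/mol in electronic energy above the separated molecules at B3LYP-D3(BJ)/def2-SVP in the gas phase. Where does the step end? It ends with a -47.0 kcal/mol reaction energy in electronic energy between the separate, relaxed molecules of the two sides at ωB97M-V/def2-TZVP//B3LYP-D3(BJ)/def2-SVP in the gas phase.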